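`c1ccc([CH:3]=[N+:2]=[N-:1])cc1.C[C:4]#[C:9]c1ncco1`

I start with what is drawn. C3 carries a phenyl ring and one hydrogen, and it is bonded to N2 of the diazo group. N1 is the terminal nitrogen. On the other molecule, C4 carries a methyl group. C9 carries an oxazole ring, joined through the ring carbon that sits between nitrogen and oxygen. C4 and C9 share the triple bond.

Here is the step as drawn: `c1ccc([CH:3]=[N+:2]=[N-:1])cc1.C[C:4]#[C:9]c1ncco1>>C[C:4]1=[C:9](c2ncco2)[C@H:3](c2ccccc2)[N:2]=[N:1]1`.

As drawn, from left to right, this step is a 1,3-dipolar cycloaddition of a diazo compound to an alkyne.

I count the changes. C3-C9 forms. N1-C4 forms. C3-N2 drops to a single bond. The triple bond between C9 and C4 becomes the ring double bond. The new ring has five atoms: C3, C9, C4, N1 and N2.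

How high is the climb? The forecaster reasoned that the phenyl group on C3 would raise the filled frontier orbital of the dipole. The oxazole ring should lower the empty orbital of the alkyne. That pairing should favour the reaction. Two things should push the other way: the substituents on both alkyne carbons and the phenyl conjugation that C3 would lose. The forecaster judged the barrier from the balance of these effects.

What about the far end? The forecaster reasoned that two pi bonds would be exchanged for two sigma bonds. It thought the lost phenyl conjugation would take back some of that gain.

Now I commit to the numbers. Unless something else is named, an energy here is an electronic energy at ωB97M-V/def2-TZVP on geometries from B3LYP-D3(BJ)/def2-SVP in the gas phase and a barrier is counted from the complex of the two partners.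

The saddle point stands at a barrier of 19.6 kcal/mol in electronic energy above the complex of the two partners at ωB97M-V/def2-TZVP//B3LYP-D3(BJ)/def2-SVP in the gas phase.

The blind forecast of 16.0 kcal/mol for the barrier in electronic energy above the complex of the two partners at ωB97M-V/def2-TZVP//B3LYP-D3(BJ)/def2-SVP in the gas phase came out 3.6 kcal/mol too low.

I go on to the next term and write a barrier of 20.0 kcal/mol in electronic energy with zero-point energy above the complex of the two partners at ωB97M-V/def2-TZVP//B3LYP-D3(BJ)/def2-SVP in the gas phase. One more term brings me to a barrier of 19.0 kcal/mol in enthalpy above the complex of the two partners at ωB97M-V/def2-TZVP//B3LYP-D3(BJ)/def2-SVP in the gas phase. The next rung is a barrier of 22.0 kcal/mol in free energy (harmonic, 1 atm) above the complex of the two partners at ωB97M-V/def2-TZVP//B3LYP-D3(BJ)/def2-SVP in the gas phase. I treat the soft vibrations next and note a barrier of 21.2 kcal/mol in free energy (low modes after Grimme, 1 atm) above the complex of the two partners at ωB97M-V/def2-TZVP//B3LYP-D3(BJ)/def2-SVP in the gas phase.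

One choice remains. The standard state is the reference pressure or concentration at which every species is counted when a free energy is quoted.

I change that reference and note a barrier of 22.0 kcal/mol in free energy (harmonic, 1 M) above the complex of the two partners at ωB97M-V/def2-TZVP//B3LYP-D3(BJ)/def2-SVP in the gas phase. With the soft vibrations treated again, I arrive at a barrier of 21.2 kcal/mol in free energy (low modes after Grimme, 1 M) above the complex of the two partners at ωB97M-V/def2-TZVP//B3LYP-D3(BJ)/def2-SVP in the gas phase.

I turn to where the step leads.

The geometry calculation shows a reaction energy of -44.0 kcal/mol in electronic energy between the minima at the two ends of the path at B3LYP-D3(BJ)/def2-SVP in the gas phase.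

The step has a reaction energy of -49.6 kcal/mol in electronic energy between the minima at the two ends of the path at ωB97M-V/def2-TZVP//B3LYP-D3(BJ)/def2-SVP in the gas phase.

The blind forecast of -42.0 kcal/mol for the reaction energy in electronic energy between the minima at the two ends of the path at ωB97M-V/def2-TZVP//B3LYP-D3(BJ)/def2-SVP in the gas phase came out 7.6 kcal/mol too high.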